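Student: How high is the barrier for splitting `C=NC(C)C(N)O` into an enol and a hydrazone-type fragment in one step, and what does the saddle point look like?

Tutor: Let me answer with a forecast made from the structures alone, and then set the calculation next to it. The forecaster thought at once of a small ring of reacting atoms. The forecaster reasoned that orbitals would overlap poorly in such a ring, so the barrier should be large. It reasoned further that the hydroxyl group could feed electron density toward the new double bond and could help the amino nitrogen to leave. The forecaster pictured the amino lone pair reaching toward the imine nitrogen, which should lend the transition state some polar character. The forecaster judged this attack of nitrogen on nitrogen to be a difficult one all the same, and it expected no help from any group on the imine carbon. On the geometry, the forecaster expected the bond from carbon to the amino nitrogen to be stretched beyond a single bond, and it expected the bond between the two nitrogens to be only partly made. With both kinds of bond at intermediate lengths, the forecaster concluded that the transition state would be central.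

Now read the structures yourself. The labelled reaction is `C=[N:5][CH:9](C)[CH:2](O)[NH2:7]>>C/[CH:9]=[CH:2]/O.C=[N:5][NH2:7]`. In the reactant, C2 carries the hydroxyl group and the amino nitrogen N7. Its neighbour C9 carries a methyl group and the imine nitrogen N5. Between reactant and products, C2-N7 breaks, C9-N5 breaks, and N7-N5 forms. C2-C9 rises to a double bond in the enol `C/[CH:9]=[CH:2]/O`. The other product is `C=[N:5][NH2:7]`. The four atoms N5, C9, C2 and N7 make up the ring of the transition state.

The first question is how the three distances stand in that ring. The calculation gives 1.47 Å for N7-N5 and 1.60 Å for C2-N7 and 1.84 Å for C9-N5 at the transition state. Of the two breaking bonds, C9-N5 at the transition state, 1.84 Å, is longer than C2-N7, 1.60 Å.

For the bond orders a convention is needed: charges are IAO charges and bond orders are Wiberg bond orders in the IAO basis, at B3LYP-D3(BJ)/def2-SVP on the data set's geometries. On the new bond, N7-N5 stands at 79% of its change in bond order at the transition state. On the two breaking bonds, C2-N7 stands at 26% of its change in bond order, and C9-N5 stands at 40% of its change in bond order. For the bond between the two carbons the calculation gives a C2-C9 bond order of 1.05. As an average, the three forming and breaking bonds have made 48% of their change in bond order on average, and the calculation also gives a synchronicity of 0.68 at the transition state.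

Now we can ask about the energies, and again a convention comes in: barriers are counted from the reactant as the data set optimised it on its own; unless something else is named they are given in electronic energy, in the gas phase, at B3LYP-D3/TZVP. Bond orders and charges are ours, at B3LYP-D3(BJ)/def2-SVP on the geometries of the RGD1 data set; the energies are that set's own, at B3LYP-D3/TZVP; the set assigned the saddle point to this reaction with a trained classifier, and it reports no path followed from it at a DFT level. For the forward step the calculation gives a barrier of 105.4 kcal/mol in electronic energy at B3LYP-D3/TZVP in the gas phase (above the reactant as the data set optimised it on its own). Between the two sides it gives a reaction energy in electronic energy at B3LYP-D3/TZVP in the gas phase (between the molecules of the two sides, each as the data set optimised it on its own) that comes to 36.6 kcal/mol. For the way back it gives a 68.8 kcal/mol reverse barrier in electronic energy at B3LYP-D3/TZVP in the gas phase (above the separate products, each as the data set optimised it on its own).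

That leaves the verdicts, item by item. On the position of the saddle point: the blind forecast that the transition state would be central holds: the saddle point is central. On the new bond between the nitrogens: the blind forecast of 1.85 Å for N7-N5 at the transition state came out 0.38 Å too long. On the bond from C2 to the amino nitrogen: the forecast of 1.95 Å for C2-N7 came out 0.35 Å too long. On the height of the barrier: the blind forecast of 60.0 kcal/mol for the barrier in electronic energy at B3LYP-D3/TZVP in the gas phase (above the reactant as the data set optimised it on its own) came out 45.4 kcal/mol too low.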